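The reactant `[H]/[N:7]=[N:6]/[N:4]=[CH:5]\C` is an open chain of four reacting atoms. C5 carries a methyl group and one hydrogen and is drawn with a double bond to N4. N4 is joined by a single bond to N6, and N6 is drawn with a double bond to N7, the end of the chain, which bears a hydrogen. The product `C[CH:5]1[N:4]=[N:6][NH:7]1` is a ring of four atoms in which the methyl group still sits on C5 and the hydrogen still sits on N7.

Which bonds must change? C5-N7 forms and so joins the two ends of the chain. C5-N4 drops to a single bond. N6-N4 rises to a double bond. N6-N7 drops to a single bond. The whole step is `[H]/[N:7]=[N:6]/[N:4]=[CH:5]\C>>C[CH:5]1[N:4]=[N:6][NH:7]1`, and the reacting atoms form a ring of four atoms at the transition state.

What would one expect from the structures alone? The forecaster reasoned that the lone pair on the terminal nitrogen could attack the imine carbon while the double bonds shift along the chain. It reasoned that this route would spare the chain the twisting that a pure carbon chain would need, so the barrier should be lowered by that. The forecaster expected the small ring and the turning of the chain to keep the cost up, and it thought that the methyl group would add a further amount. The forecaster thought that the lone pairs of the ring nitrogens would repel one another, so the product should lie above the reactant. It inferred that the transition state would be late. The forecaster argued that only one bond forms and that the shift of the double bonds would accompany it continuously, so it expected a path in one stage.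

Now the path itself, with two conventions set down beforehand. Throughout, energies are given in electronic energy at B3LYP-D3(BJ)/def2-SVP in the gas phase, unless something else is named, and a barrier is counted from the minimum at the reactant end of the path. Also, by bond order is meant the Wiberg bond order in the IAO basis, by charge the IAO charge.

Where do the two chain ends stand near the start of the stretch? Looking at the gap between C5 and N7, at 4% of the stretch of the path in which the bonds change the electronic energy at B3LYP-D3(BJ)/def2-SVP in the gas phase is 12.6 kcal/mol above the minimum at the reactant end of the path, with C5-N7 at 2.46 Å (bond order 0.09).

How high is the top? The calculation finds a 38.5 kcal/mol barrier in electronic energy above the minimum at the reactant end of the path at B3LYP-D3(BJ)/def2-SVP in the gas phase. Beside it stands a 37.9 kcal/mol barrier in electronic energy above the minimum at the reactant end of the path at ωB97M-V/def2-TZVP//B3LYP-D3(BJ)/def2-SVP in the gas phase. On the height, the blind forecast of 30.0 kcal/mol for the barrier in electronic energy above the minimum at the reactant end of the path at B3LYP-D3(BJ)/def2-SVP in the gas phase lies 8.5 kcal/mol under the calculated value.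

Where on the path does the top lie? The transition state lies at 57% of the stretch of the path in which the bonds change. The blind forecast that the transition state would be late does not hold: judged by how far the bond changes have come, the transition state is central.

What does the new bond look like at the product end of the stretch? With the ring drawn shut, at 99% of the stretch of the path in which the bonds change the electronic energy at B3LYP-D3(BJ)/def2-SVP in the gas phase is 15.2 kcal/mol above the minimum at the reactant end of the path, with C5-N7 at 1.61 Å (bond order 0.92).

How many stages does the path have? Regarding its shape, the blind forecast that the path would run in one stage holds: the path runs in one stage.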